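The first thought on seeing `CC(C)[C:5](=O)[C:4](C)(N)[CH3:3]>>C[C:4](N)=[CH2:3].CC(C)[CH:5]=O` is of one molecule falling into two, with a hydrogen in transit. In the reactant, C4 carries the amino group, a methyl group, the methyl carbon C3 and the carbonyl carbon C5, and H3 is bonded to C3. The bonds that change are plain from the drawing: C5-H3 forms, C3-H3 breaks, C4-C5 breaks, and C4-C3 rises to a double bond. The isopropyl group and the oxygen stay on C5, while the amino group and the other methyl group stay on C4. The products are `[CH2:3]=[C:4](C)N`, with C4 and C3 joined by a double bond, and `CC(C)[CH:5]=O`, with the former H3 now on C5. The reacting atoms form a ring of four atoms at the transition state.

The forecaster reasoned that this would be a hydrogen shift across four centres, coupled to carbon-carbon cleavage. It thought this migration costly because the hydrogen must stand between two carbons that are also being pulled apart. The forecaster reasoned that the amino group on C4 would soften the cost somewhat, since its lone pair could stabilise cationic character at C4. The forecaster pictured some hydride-transfer character, with H3 moving toward the carbonyl carbon C5 with electron density. The forecaster concluded that the four-centre arrangement would still set the height of the barrier. It reasoned that the products would lie above the reactant, so the transition state should lie on the late side. The forecaster expected C3-H3 to be stretched substantially and C5-H3 to be already fairly short at the saddle point.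

Turn now to the calculation and to the hydrogen in transit. On the bond that breaks, the path starts from a C3-H3 distance of 1.10 Å at the reactant end of the path. The optimised saddle point then has a C3-H3 distance of 1.52 Å at the transition state. The forecast of 1.42 Å for C3-H3 came out 0.10 Å too short, which counts as a hit.

For the new bond to H3, the path ends with a C5-H3 distance of 1.12 Å at the product end of the path. The saddle point has a C5-H3 distance of 1.25 Å at the transition state. The forecast of 1.34 Å for C5-H3 came out 0.09 Å too long, which counts as a hit.

The carbon-carbon bond that breaks has its own pair of distances. The breaking bond C4-C5 goes from a C4-C5 distance of 1.55 Å at the reactant end of the path to a C4-C5 distance of 1.85 Å at the transition state.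

Bond orders come next. The charges are IAO charges and the bond orders are of Wiberg's kind, in the IAO basis, at B3LYP-D3(BJ)/def2-SVP. The saddle point carries a bond order of 0.56 for C5-H3 at the transition state, a bond order of 0.29 for C3-H3 and a bond order of 0.54 for C4-C5. The remaining changing bond stands at a bond order of 1.14 for C4-C3.

How far has each bond travelled? C5-H3 has covered 62% of the way to its product bond order, and C3-H3 has covered 70% of the way to its product bond order. C4-C5 has covered 42% of the way to its product bond order. C5-H3 is further along than C4-C5 at the transition state. The three forming and breaking bonds have made 58% of their change in bond order on average at the transition state, alongside a synchronicity of 0.86 at the transition state. The path has a single stage.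

As for the position of the saddle point along the path, the blind forecast that the transition state would be late does not hold: the saddle point is central.

That leaves the energy. Energies are given in electronic energy at ωB97M-V/def2-TZVP//B3LYP-D3(BJ)/def2-SVP in the gas phase, unless something else is named, and a barrier is counted from the minimum at the reactant end of the path. Between the two ends of the path, the calculation finds a 20.2 kcal/mol reaction energy in electronic energy between the minima at the two ends of the path at ωB97M-V/def2-TZVP//B3LYP-D3(BJ)/def2-SVP in the gas phase.

The climb itself can be read at three levels. The barrier in electronic energy above the minimum at the reactant end of the path in the gas phase, always with the saddle point and the minima on both sides as optimised at B3LYP-D3(BJ)/def2-SVP, comes to 79.2 kcal/mol at B3LYP-D3(BJ)/def2-SVP, 80.7 kcal/mol at M06-2X/def2-TZVP and 81.5 kcal/mol at ωB97M-V/def2-TZVP. The blind forecast of 66.0 kcal/mol for the barrier in electronic energy above the minimum at the reactant end of the path at ωB97M-V/def2-TZVP//B3LYP-D3(BJ)/def2-SVP in the gas phase came out 15.5 kcal/mol too low.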